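Let us put the step on the board: `C[N+:9](=[CH2:2])[CH2-:3].Fc1ccccc1[C:6]#[CH:7]>>C[N:9]1[CH2:2][CH:7]=[C:6](c2ccccc2F)[CH2:3]1`.

Two bonds have to be made, C2-C7 and C3-C6, and in the drawing no bond has to be broken outright. What else changes in the drawing? C2-N9 drops to a single bond, and C7-C6, a triple bond on the left of the arrow, stands as a double bond on the right. N9-C3 is drawn single on both sides.

The step drawn here, read from left to right, is a 1,3-dipolar cycloaddition of an azomethine ylide to an alkyne.

Let us read the partners in turn. In `[CH2:2]=[N+:9]([CH2-:3])C`, N9 carries a methyl group and the two methylene ends, C2 and C3; N9 bears a formal positive charge and C3 a formal negative charge. In `[CH:7]#[C:6]c1ccccc1F`, C6 carries a fluorophenyl ring, with the fluorine on the ring carbon next to the one bonded to C6, and C7 carries a hydrogen. Each methylene end is joined to one alkyne carbon: C2 to C7, which keeps its hydrogen, and C3 to C6, which keeps its ring. On the right stands `C[N:9]1[CH2:2][CH:7]=[C:6](c2ccccc2F)[CH2:3]1`, a five-membered ring of N9, C2, C7, C6 and C3, with both formal charges gone, the methyl group still on N9 and the double bond between C6 and C7.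

What we want to know is how the energy runs between these two drawings. Before any number goes up, we fix what the numbers mean. Energies are given in electronic energy at B3LYP-D3(BJ)/def2-SVP in the gas phase, unless something else is named, and a barrier is counted from the complex of the two partners. Bond orders are Wiberg bond orders in the IAO basis and charges are IAO charges.

Look at the two pairs of carbons, C2 with C7 and C3 with C6. 2% of the way along the stretch of the path in which the bonds change the electronic energy at B3LYP-D3(BJ)/def2-SVP in the gas phase lies 0.9 kcal/mol above the complex of the two partners; C2-C7 measures 2.70 Å (bond order 0.11), C3-C6 measures 2.82 Å (0.07).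

Where along this stretch does the transition state lie? 17% of the stretch of the path in which the bonds change lies before the transition state.

And how high does it stand? The calculation gives a 1.5 kcal/mol barrier above the complex of the two partners, in electronic energy at B3LYP-D3(BJ)/def2-SVP in the gas phase. Beside it stands a 2.9 kcal/mol barrier above the complex of the two partners, in electronic energy at ωB97M-V/def2-TZVP//B3LYP-D3(BJ)/def2-SVP in the gas phase.

How far have C2-C7 and C3-C6 come at that point? Early or late is judged here by the bond orders: on average the two forming bonds have come 14% of their way at the transition state (early under 40%, late over 60%), which makes it early; the place on the way, in per cent of the stretch, is a second measure. The path runs in one stage.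

Now we look past the transition state, at the same two pairs of carbons, C2 with C7 and C3 with C6. 96% of the way along the stretch of the path in which the bonds change the electronic energy at B3LYP-D3(BJ)/def2-SVP in the gas phase lies 62.9 kcal/mol below the complex of the two partners; C2-C7 measures 1.55 Å (bond order 0.99), C3-C6 measures 1.62 Å (0.93). The point at 96% of that stretch is not the path's end: its energy stands 16.2 kcal/mol above the minimum at the product end of the path. The calculation puts the whole step at a -79.1 kcal/mol reaction energy between the minima at the two ends of the path, in electronic energy at B3LYP-D3(BJ)/def2-SVP in the gas phase.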